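Look at the drawing, `CCC[Si-:7](CCC)[S@H+:9]C>>CCC[SiH:7](CCC)[S:9]C`, and you see what sits at the reacting atoms: Si7 carries two propyl groups, S9 carries a methyl group and H9, and Si7 and S9 are joined to each other. The step drawn here, read from left to right, is a shift of a hydrogen from sulfur to silicon in the Lewis adduct of a silylene with a single thiol molecule, the second half of the insertion into the S-H bond, computed in the gas phase. What do the formal charges tell you in the reactant `CCC[Si-:7](CCC)[SH+:9]C`? Si7 bears a negative charge and S9 a positive one, and you can count three bonds at each of them. Which bonds change? Watch H9: S9-H9 breaks and Si7-H9 forms, both in the same step. What is new in the product `CCC[SiH:7](CCC)[S:9]C`? Si7 now has the former H9 as its fourth substituent and carries no formal charge, and S9, left with two bonds, is neutral too. On geometries from B3LYP-D3(BJ)/def2-SVP throughout: electronic energies in the gas phase, with barriers from the reactant at its lowest located minimum. +0.8 kcal/mol: by so much this step's barrier moves from B3LYP-D3(BJ)/def2-SVP, 10.8 kcal/mol, to B3LYP-D3(BJ)/def2-TZVP, 11.6 kcal/mol. In its class 141 steps are computed alike, median move +1.1 kcal/mol; eight of ten are found in the span from +0.3 kcal/mol to +1.5 kcal/mol: this step lies inside that span. What carries over to a next step computed alike is the barrier at B3LYP-D3(BJ)/def2-SVP plus the class's median, with an allowance of 0.8 kcal/mol, as an estimate of the barrier at B3LYP-D3(BJ)/def2-TZVP: among the steps counted the allowance covered eight of ten or more. The bare distance between this step's two barriers is 0.8 kcal/mol; counting the median in, the sum is 11.9 kcal/mol, the distance 0.3 kcal/mol: within the allowance. This step belongs to the 141 steps counted.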